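`COC(=O)C[C:3](=O)[O:4]/[CH:2]=[CH:9]\[C:8](C)=[O:1]>>COC(=O)C[C:3](=O)[O:1]/[C:8](C)=[CH:9]\[CH:2]=[O:4]`

`CC(=O)c1ccc([C:3](=O)[O:4]/[CH:2]=[CH:9]\[C:8](C)=[O:1])cc1>>CC(=O)c1ccc([C:3](=O)[O:1]/[C:8](C)=[CH:9]\[CH:2]=[O:4])cc1`

The pair shown is made of two reactions of a single class: from left to right as drawn, a 1,5-shift of an acyl group between the two oxygens of an enol ester of a 1,3-dicarbonyl compound each time.

In the (methoxycarbonyl)methyl member and the 4-acetylphenyl member alike, one partner changes: C3 is bonded to O4 on the left-hand side and to O1 on the right-hand side. The left-hand side of each reaction is an enol ester: the acyl carbon C3 carries its own carbonyl oxygen and is joined through O4 to C2, C2 is doubly bonded to C9, and C9 is joined to C8, the carbonyl carbon of a methyl ketone whose oxygen is O1. The right-hand side is an isomer in which O1 is the ester oxygen, C8 carries the double bond to C9, and C2 with O4 forms an aldehyde group. The right-hand side has the new bond O1-C3, and O4-C3 is lost. In the same step C8-C9 and C2-O4 each rise to a double bond, while O1-C8 and C9-C2 each drop to a single bond. The one group that differs is the substituent on C3. On both sides of each reaction it sits on this atom, whose bonds change. In the (methoxycarbonyl)methyl member a methylene carbon joins C3 to the ester group, which stands further off. In the 4-acetylphenyl member a ring carbon is bonded to C3, and the acetyl group stands further off, para on that ring.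

In the solvent model no structure is relaxed again: reactants and products stand as optimised in the gas phase; neither the kind of energy nor the level changes: each number is an electronic reaction energy at B3LYP-D3(BJ)/def2-SVP; a difference of 1.0 kcal/mol or less is too close to call; above that, the lower reaction energy is the more negative or less positive one; either member's reaction energy is a difference between the reactant and the product, each at its lowest located minimum: right-hand side less left-hand side.

Taken in the gas phase, the reaction energy is 2.1 kcal/mol in the (methoxycarbonyl)methyl member's case and 3.5 kcal/mol in the 4-acetylphenyl member's; the difference comes to 1.4 kcal/mol, and the lower value belongs to the (methoxycarbonyl)methyl member.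

The reaction energies in a conductor-like polarizable continuum model of acetonitrile are 2.4 kcal/mol (the (methoxycarbonyl)methyl member) and 4.2 kcal/mol (the 4-acetylphenyl member); the (methoxycarbonyl)methyl member's reaction energy is the lower of the two, by 1.8 kcal/mol.

The difference, the 4-acetylphenyl member's reaction energy less the (methoxycarbonyl)methyl member's, is itself a reaction energy: that of a formal exchange, the 4-acetylphenyl member's reaction run forwards and the (methoxycarbonyl)methyl member's run backwards.

As the medium changes, the (methoxycarbonyl)methyl member's reaction energy shifts by +0.3 kcal/mol, the 4-acetylphenyl member's by +0.7 kcal/mol: the difference goes from +1.4 kcal/mol to +1.8 kcal/mol, a change of 0.4 kcal/mol.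

In this class, where 292 pairs of 222 reactions are counted, signs aside, the median is 0.2 kcal/mol for a reaction energy's shift and 0.3 kcal/mol for a difference's change, and 0.9 kcal/mol bounds the change in eight pairs out of ten; a lower member can be named in the gas phase in 76 pairs: in the conductor-like model of acetonitrile the same member is lower in 55, the other in none, and the call is too close in 21; this pair is part of that count.

For one more pair from the class, the difference in the conductor-like model of acetonitrile can be put equal to the one in the gas phase, a rule that is off by 0.9 kcal/mol or less eight times out of ten; in 55 of the 76 ranked pairs the lower member stays the same; here the difference is no steadier than a single reaction energy, whose median shift is 0.2 kcal/mol against 0.3 kcal/mol; the accuracy of the continuum model is not what these counts test.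

In this pair the difference changes by 0.4 kcal/mol, within the rule's 0.9 kcal/mol; the (methoxycarbonyl)methyl member stays the lower member, in the gas phase and in the conductor-like model of acetonitrile.

How often such an estimate holds was counted on some computed cases of the class; for further cases it may hold less often.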